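`CC/[CH:6]=[C:8](\C)[C:3](=[OH+])[CH:4]=[CH2:5]`

Notes on this cation, reacting atoms one by one. C5 is a plain methylene end, double-bonded to C4, and C4 carries one hydrogen and is joined to C3. C3 bears the oxygen, which is double-bonded to it and carries a hydrogen and the formal positive charge. C3 is also joined to C8. C8 carries a methyl group and is double-bonded to C6, and C6 carries an ethyl group and one hydrogen. So C3 stands between two carbon-carbon double bonds, with the methylene end on one arm and the ethyl-bearing carbon on the other.

The step as drawn: `CC/[CH:6]=[C:8](\C)[C:3](=[OH+])[CH:4]=[CH2:5]>>CC[C@@H:6]1[CH2:5][CH+:4][C:3](O)=[C:8]1C`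

As drawn, from left to right, this step is a Nazarov cyclisation.

Reading the two sides against each other, C5-C6 forms. C5-C4 drops to a single bond, C8-C6 drops to a single bond, C3-C8 rises to a double bond, and the bond from C3 to the oxygen drops to a single bond. The product as drawn holds a five-membered ring. In that product, C3 bears a hydroxyl group, C8 keeps its methyl group, C6 keeps its ethyl group, and the formal positive charge stands on C4.

What is open? How high is the saddle point on the way to the new ring? A barrier belongs to one saddle point, yet how many numbers can it carry? Where does the step end up relative to where it began?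

Unless something else is named, an energy here is an electronic energy at ωB97M-V/def2-TZVP on geometries from B3LYP-D3(BJ)/def2-SVP in the gas phase, and a barrier is counted from the reactant at its lowest located minimum.

For this saddle point the calculation arrives at a barrier in electronic energy above the reactant at its lowest located minimum at ωB97M-V/def2-TZVP//B3LYP-D3(BJ)/def2-SVP in the gas phase that comes to 13.3 kcal/mol.

Now keep the structures and change the level of the energy. With the saddle point and the minima on both sides kept as optimised at B3LYP-D3(BJ)/def2-SVP, the barrier in electronic energy above the reactant at its lowest located minimum in the gas phase comes to 14.2 kcal/mol at B3LYP-D3(BJ)/def2-SVP, 11.7 kcal/mol at PBE0-D3(BJ)/def2-SVP, 13.1 kcal/mol at ωB97X-D/6-311+G(d,p), 13.7 kcal/mol at ωB97X-D/def2-SVP and 13.3 kcal/mol at ωB97M-V/def2-TZVP.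

How far does each of these sit from the number on the geometry's own level? Set against B3LYP-D3(BJ)/def2-SVP, PBE0-D3(BJ)/def2-SVP//B3LYP-D3(BJ)/def2-SVP lowers the barrier, counted from the reactant at its lowest located minimum, by 2.5 kcal/mol, both in electronic energy in the gas phase. Next, set against B3LYP-D3(BJ)/def2-SVP, ωB97X-D/6-311+G(d,p)//B3LYP-D3(BJ)/def2-SVP lowers the barrier, counted from the reactant at its lowest located minimum, by 1.1 kcal/mol, both in electronic energy in the gas phase. Then, set against B3LYP-D3(BJ)/def2-SVP, ωB97X-D/def2-SVP//B3LYP-D3(BJ)/def2-SVP moves the barrier, counted from the reactant at its lowest located minimum, by 0.5 kcal/mol, which counts as about the same, both in electronic energy in the gas phase.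

That leaves the far end of the path, the ring cation itself.

The step has a reaction energy of -8.1 kcal/mol in electronic energy between the minima at the two ends of the path at B3LYP-D3(BJ)/def2-SVP in the gas phase.

The step ends with a reaction energy of -9.9 kcal/mol in electronic energy between the minima at the two ends of the path at ωB97M-V/def2-TZVP//B3LYP-D3(BJ)/def2-SVP in the gas phase.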